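Notes to self on `C[C@@H]1[C@@H]2C[O:6][C@@H:4]2[CH2:9]1>>CC([C@@H]1C[O+:6]=[C-:4]1)[CH3:9]`. Start with what is drawn. The reactant `C[C@H]1[CH2:9][C@H:4]2[O:6]C[C@@H]12` has two four-membered rings sharing an edge: one is all carbon, the other holds the oxygen O6. C4 is one of the two shared carbons. It carries H4 and is bonded to O6 on one side and to the methylene carbon C9 on the other. C9 is in turn attached to the ring carbon that bears the methyl group.

In the product `CC([CH3:9])[C@H]1[C-:4]=[O+:6]C1` the all-carbon ring is gone. C9-C4 breaks, C4-H4 breaks, and C9-H4 forms. C9 thus ends as a methyl group, and with the methyl group that was already there it makes an isopropyl substituent on the surviving oxygen ring. C4 keeps only two neighbours, O6 and the other shared carbon, and is drawn with a negative formal charge next to a positive O6. Of the named atoms, C4, C9 and H4 make up the three-membered ring of the transition state, and O6 sits outside it.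

What would one expect from the structures alone? The forecaster reasoned that two ordinary single bonds are traded for one bond to hydrogen plus a two-coordinate carbon, so the product should lie high in energy. It reasoned that the barrier should sit at or a little above that cost, and that the transition state would therefore look like the product, meaning late. The forecaster thought that the ring bond between C9 and C4 would be the weakest link and would stretch and give way first. It reasoned that C9 would then pull H4 across, with the loss of the old bond to hydrogen and the making of the new one expected to run in unison as one bridged shift. The forecaster concluded that the path should show two stages through its single transition state.

Now along the path. Conventions once: the level is B3LYP-D3(BJ)/def2-SVP in the gas phase and the energies are given in electronic energy, unless something else is named; a barrier is counted from the minimum at the reactant end of the path; charges are IAO charges and bond orders are Wiberg bond orders in the IAO basis.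

At the reactant end of the stretch, the things to look at are where H4 sits relative to C9 and how long the ring bond is: at 1% of the stretch of the path in which the bonds change the electronic energy at B3LYP-D3(BJ)/def2-SVP in the gas phase is 32.0 kcal/mol above the minimum at the reactant end of the path, with C9-H4 at 2.42 Å (bond order 0.00), C4-H4 at 1.10 Å (0.94), C9-C4 at 2.02 Å (0.84).

Next question: how high is the top? The climb comes out as a barrier of 67.1 kcal/mol in electronic energy above the minimum at the reactant end of the path at B3LYP-D3(BJ)/def2-SVP in the gas phase. A single-point check on the same geometries gives a barrier of 71.6 kcal/mol in electronic energy above the minimum at the reactant end of the path at ωB97M-V/def2-TZVP//B3LYP-D3(BJ)/def2-SVP in the gas phase. On the height, the blind forecast of 72.0 kcal/mol for the barrier in electronic energy above the minimum at the reactant end of the path at B3LYP-D3(BJ)/def2-SVP in the gas phase came out 4.9 kcal/mol too high.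

Where on the stretch is that top? In the calculation, the transition state lies at 44% of the stretch of the path in which the bonds change. The blind forecast that the transition state would be late does not hold: judged by how far the bond changes have come, the transition state is early.

How are the two bonds to H4 doing at the top? There, C4-H4 and C9-H4 are about equally far along at the transition state. As to the sequence along the path, the blind forecast that the two bonds would change together along the path is left without a verdict here.

And the overall profile of the bond changes: the forecast that the path would run in two stages does not hold: along the path the bonds change in one stage.

Finally the product end, where the check is whether H4 has settled on C9 and how distant C4 is from both of its former partners: at 98% of the stretch of the path in which the bonds change the electronic energy at B3LYP-D3(BJ)/def2-SVP in the gas phase is 42.5 kcal/mol above the minimum at the reactant end of the path, with C9-H4 at 1.10 Å (bond order 0.90), C4-H4 at 1.99 Å (0.05), C9-C4 at 2.55 Å (0.06).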